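Which of the two orientations in which a terminal alkyne can add across a cyclic nitrogen-nitrogen unit has the lower barrier, and what sets their transition states apart?

Both paths start from the same two molecules, `O=C1CC[N+:2](=[CH2:9])[N-:4]1` and `c1coc(C[C:7]#[CH:3])n1`. In the ring compound, N2 carries a formal plus charge and a double bond to the methylene carbon C9, and its ring neighbour N4 carries a formal minus charge and is bonded to the carbonyl carbon of a five-membered ring. In the alkyne, C7 and C3 share a triple bond; C3 is the terminal carbon, and C7 carries a methylene link to a five-membered ring holding one nitrogen and one oxygen. On both paths C9 and N4 each take up an alkyne carbon, two new bonds form, C9-N2 drops to a single bond and the C7-C3 triple bond drops to a double bond. Each product is a pair of five-membered rings sharing a nitrogen-nitrogen bond.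

The paths part over which alkyne carbon meets which end. On the substituted carbon at carbon path, C9-C7 and N4-C3 form: `O=C1CC[N+:2](=[CH2:9])[N-:4]1.c1coc(C[C:7]#[CH:3])n1>>O=C1CC[N:2]2[CH2:9][C:7](Cc3ncco3)=[CH:3][N:4]12`. On the substituted carbon at nitrogen path, C9-C3 and N4-C7 form: `O=C1CC[N+:2](=[CH2:9])[N-:4]1.c1coc(C[C:7]#[CH:3])n1>>O=C1CC[N:2]2[CH2:9][CH:3]=[C:7](Cc3ncco3)[N:4]12`. The names refer to C7, the alkyne carbon with the substituent, which ends up bonded to C9 in the one product and to N4 in the other.

How far apart are the reacting atoms where the energy peaks? How high is each barrier? Where do the two saddle points differ?

The optimised structures show lengths of 2.21 Å for C9-C7 and 2.21 Å for N4-C3 at the transition state of the substituted carbon at carbon path, and lengths of 2.13 Å for C9-C3 and 2.37 Å for N4-C7 at the transition state of the substituted carbon at nitrogen path. For the atoms and bonds, by bond order is meant the Wiberg bond order in the IAO basis, by charge the IAO charge, at B3LYP-D3(BJ)/def2-SVP. The transition state is early in both paths.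

Now the heights. For the energies, unless something else is named, an energy here is an electronic energy at ωB97M-V/def2-TZVP on geometries from B3LYP-D3(BJ)/def2-SVP in the gas phase and a barrier is counted from the separated molecules. In the calculation, going from the substituted carbon at carbon path to the substituted carbon at nitrogen path lowers the barrier in electronic energy above the separated molecules at ωB97M-V/def2-TZVP//B3LYP-D3(BJ)/def2-SVP in the gas phase by 3.4 kcal/mol, from 7.9 kcal/mol to 4.5 kcal/mol. The substituted carbon at nitrogen path is favoured over the substituted carbon at carbon path, of the paths computed.

And the products? The reaction energy in electronic energy between the separate, relaxed molecules of the two sides at ωB97M-V/def2-TZVP//B3LYP-D3(BJ)/def2-SVP in the gas phase on the substituted carbon at carbon path, -60.3 kcal/mol, is higher than that on the substituted carbon at nitrogen path, -61.7 kcal/mol.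

Next, the atoms at the two saddle points. Take the methylene carbon C9, which bonds to an alkyne carbon on each path: the charge on C9 at the transition state of the substituted carbon at carbon path, -0.17 e, and that at the transition state of the substituted carbon at nitrogen path, -0.16 e, are about the same. The other end of the unit gives a second comparison: the charge on N4 at the transition state of the substituted carbon at nitrogen path, -0.31 e, is more negative than that at the transition state of the substituted carbon at carbon path, -0.28 e.

The alkyne carbons remain, and they meet different partners on the two paths. The charges there are -0.09 e on C7 at the transition state of the substituted carbon at carbon path and -0.17 e on C3. The rival saddle point has -0.25 e on C3 at the transition state of the substituted carbon at nitrogen path and 0.02 e on C7.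

A second pair of barriers stands beside the ones above: the barrier in electronic energy above the separated molecules at B3LYP-D3(BJ)/def2-SVP in the gas phase on the substituted carbon at carbon path, 2.8 kcal/mol, is higher than that on the substituted carbon at nitrogen path, -1.1 kcal/mol.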